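Two molecules stand on the left of `CCC[CH2:8][OH:3].C[C@@H](Cl)[CH:9]=[O:6]>>CCC[CH:8]=[O:3].C[C@@H](Cl)[CH2:9][OH:6]`, and the groups on their reacting atoms can be read directly. C8 carries O3, H8 and a propyl chain, and O3 carries H3. C9 is the carbon of a carbonyl group, double-bonded to O6, and the carbon next to it bears a chlorine atom and a methyl group. That neighbouring carbon is a stereocentre, drawn alike on both sides of the arrow.

The step drawn here, read from left to right, is an uncatalysed transfer of two hydrogens from an alcohol to a carbonyl group.

H8 passes from C8 to C9, and H3 passes from O3 to O6. Two bonds form, H8-C9 and H3-O6; two break, H8-C8 and O3-H3. C8-O3 rises to a double bond, and C9-O6 drops to a single bond. How high does the saddle point of this exchange stand above the separated molecules? How far does that number move when the level changes and the structures stay as they are? Does a continuum medium shift it? And where does the step end?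

Energies are given in electronic energy at ωB97M-V/def2-TZVP//B3LYP-D3(BJ)/def2-SVP in the gas phase and a barrier is counted from the separated molecules, unless something else is named. For this saddle point the calculation finds a barrier of 24.6 kcal/mol above the separated molecules, in electronic energy at ωB97M-V/def2-TZVP//B3LYP-D3(BJ)/def2-SVP in the gas phase.

Other levels on the same structures come next. Level after level on the same structures (the saddle point and the minima on both sides, from B3LYP-D3(BJ)/def2-SVP), the barrier in electronic energy above the separated molecules in the gas phase reads 16.4 kcal/mol at B3LYP-D3(BJ)/def2-SVP, 25.1 kcal/mol at B3LYP/6-31G(d), 19.8 kcal/mol at B3LYP-D3(BJ)/6-31G(d), 20.8 kcal/mol at B3LYP-D3(BJ)/def2-TZVP and 24.6 kcal/mol at ωB97M-V/def2-TZVP. Each shift below counts from the level of the geometry itself. Taken one at a time, in electronic energy in the gas phase, the change from B3LYP-D3(BJ)/def2-SVP to B3LYP/6-31G(d)//B3LYP-D3(BJ)/def2-SVP raises the barrier, counted from the separated molecules, by 8.7 kcal/mol. Beside it, in electronic energy in the gas phase, the change from B3LYP-D3(BJ)/def2-SVP to B3LYP-D3(BJ)/6-31G(d)//B3LYP-D3(BJ)/def2-SVP raises the barrier, counted from the separated molecules, by 3.4 kcal/mol. Finally for the levels, in electronic energy in the gas phase, the change from B3LYP-D3(BJ)/def2-SVP to B3LYP-D3(BJ)/def2-TZVP//B3LYP-D3(BJ)/def2-SVP raises the barrier, counted from the separated molecules, by 4.4 kcal/mol.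

The continuum media come last, with two solvents under two models each. The first solvent gives this pair of shifts: going from the gas phase to a conductor-like polarizable continuum model of acetonitrile at B3LYP-D3(BJ)/def2-SVP, in electronic energy, raises the barrier, counted from the separated molecules, by 2.2 kcal/mol; going from the gas phase to the SMD (solvation model based on density) continuum model of acetonitrile at B3LYP-D3(BJ)/def2-SVP, in electronic energy, raises the barrier, counted from the separated molecules, by 1.4 kcal/mol. For the second solvent, going from the gas phase to a conductor-like polarizable continuum model of toluene at B3LYP-D3(BJ)/def2-SVP, in electronic energy, raises the barrier, counted from the separated molecules, by 1.2 kcal/mol; going from the gas phase to the SMD (solvation model based on density) continuum model of toluene at B3LYP-D3(BJ)/def2-SVP, in electronic energy, moves the barrier, counted from the separated molecules, by 0.7 kcal/mol: the two values count as about the same.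

On the right of the arrow stand `CCC[CH:8]=[O:3]` and `C[C@@H](Cl)CO`, the carbonyl group now on the former alcohol carbon C8. The step shows a reaction energy of -4.1 kcal/mol between the minima at the two ends of the path, in electronic energy at B3LYP-D3(BJ)/def2-SVP in the gas phase. The step ends with a reaction energy of -4.9 kcal/mol between the minima at the two ends of the path, in electronic energy at ωB97M-V/def2-TZVP//B3LYP-D3(BJ)/def2-SVP in the gas phase.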